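Question: which bonds have to be made and broken in `Cl[C:6]#[N+:4][N-:3]c1ccccc1.O=C[CH:7]=[CH2:8]>>O=C[C@@H:7]1[C:6](Cl)=[N:4][N:3](c2ccccc2)[CH2:8]1`, and what sits at the reacting atoms?

As drawn, from left to right, this step is a 1,3-dipolar cycloaddition of a nitrile imine to an alkene.

Answer: C6-C7 and N3-C8 have to be made. C6-C7 forms between the chlorine-bearing carbon of the nitrile imine and the alkene carbon that carries the aldehyde group, and N3-C8 forms between the phenyl-bearing nitrogen and the methylene end of the alkene. No bond is broken outright, and every atom of the two reactants stands in the product. C7-C8, double in the alkene, drops to a single bond. C6-N4 is drawn triple on the left and double on the right. The nitrile imine `Cl[C:6]#[N+:4][N-:3]c1ccccc1` is an open chain of C6, N4 and N3, with a formal plus charge on N4 and a formal minus charge on N3. Its partner `[CH2:8]=[CH:7]C=O` is acrolein. The product `O=C[C@H:7]1[CH2:8][N:3](c2ccccc2)[N:4]=[C:6]1Cl` carries no formal charges and holds a five-membered ring of C6, C7, C8, N3 and N4. In that ring, C6 bears the chlorine atom, N3 the phenyl group, C7 the aldehyde group and one hydrogen, and C8 two hydrogens. C7 is a stereocentre, drawn in one configuration.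

Electronic energies in the gas phase are used throughout; each reaction energy is taken between the separate, relaxed molecules of the two sides; both levels are run on one set of geometries, from B3LYP-D3(BJ)/def2-SVP. For this step the calculation gives a reaction energy of -67.5 kcal/mol at B3LYP-D3(BJ)/def2-SVP and of -72.1 kcal/mol at ωB97M-V/def2-TZVP: the reaction energy shifts by -4.6 kcal/mol. Within the class, over 323 counted steps, shifts run from -6.4 kcal/mol to -2.9 kcal/mol in eight cases of ten, with a median of -5.1 kcal/mol; this step is among those counted and lies inside that span. With a further step of this class in hand, the reaction energy at ωB97M-V/def2-TZVP is estimated as the one at B3LYP-D3(BJ)/def2-SVP less 5.1 kcal/mol, with a margin of 2.2 kcal/mol, that span's farthest reach from its median; such a margin covers the move from one level to the other and says nothing of the error left at the second. On this step: -67.5 kcal/mol less 5.1 kcal/mol gives -72.6 kcal/mol, where ωB97M-V/def2-TZVP gives -72.1 kcal/mol; the difference, 0.5 kcal/mol, is inside the margin.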